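Notes to self on the formyl shift in `C=C(C)OC=O`. What the forecaster could see: the two drawn structures, the list of bonds that change, the method and the medium. What it could not see: any length, bond order, charge or energy from the calculation.

The structures, with labels: `C[C:9]([O:5][CH:1]=O)=[CH2:2]>>C[C:9](=[O:5])[CH2:2][CH:1]=O`. In the reactant the formyl carbon C1 hangs on O5, and O5 sits on C9, which also carries a methyl group and the double bond to the methylene carbon C2. In the product C1 is bonded to C2, and C9 carries a ketone oxygen. So O5-C1 breaks and C2-C1 forms. Alongside, C9-C2 drops to a single bond, and C9-O5 rises to a double bond. The reacting atoms C1, O5, C9 and C2 close a ring of four atoms at the transition state.

Now the forecast, in short. The forecaster reasoned that a shift over four centres is electronically disfavoured and that the barrier should therefore lie above those of six-centre pericyclic reactions. It reasoned that the methyl group on C9 would give some help to positive character developing there. The forecaster thought that the formyl hydrogen on C1 would get in nobody's way, so that nothing should push the barrier beyond the intrinsic cost of the four-centre geometry. For the lengths, the forecaster pictured O5-C1 as stretched beyond a normal single bond but not severed. It expected C2-C1 to be the longer of the two contacts, since it thought that carbon-carbon bonds form at greater separation than carbon-oxygen bonds break. On the look of the transition state, the forecaster judged that the bond-order changes at both ends would be roughly equally incomplete, and its guess was central.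

The energies at B97-D3/def2-mSVP are electronic energies in the gas phase, each side as the set optimised it: the energies and the saddle point come from the data set of Grambow, Pattanaik and Green, which checked that the motion of the imaginary mode fits the bonds that change and reports no path followed down from the saddle point. Ours, at B3LYP-D3(BJ)/def2-SVP on the set's geometries, are the bond orders (Wiberg, IAO basis), the IAO charges and any energy named at that level. The set lists the step the other way round, so the barrier at the set's level is counted from the set's energies of the saddle point and of the side told here as the reactant.

Geometry comes before energy in these notes. For the breaking bond the optimised structures have O5-C1 measuring 1.36 Å in the reactant and O5-C1 measuring 1.82 Å at the transition state. On that stretched contact: the forecast of 1.90 Å for O5-C1 is 0.08 Å longer than the calculated value and counts as a hit. For the new bond, the saddle point shows C2-C1 measuring 2.11 Å, to be set beside C2-C1 measuring 1.52 Å in the product. The blind forecast of 2.10 Å for C2-C1 at the transition state is 0.01 Å shorter than the calculated value and counts as a hit. The mode that goes with this geometry has a single imaginary frequency of 598i cm-1.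

Next, the bond orders in the four-atom ring. The two contacts to C1 come with an O5-C1 bond order of 0.47 at the transition state and a C2-C1 bond order of 0.39. The two bonds to C9 come with a C9-C2 bond order of 1.34 and a C9-O5 bond order of 1.33. As shares of the change: O5-C1 stands at 58% of its change in bond order, and C2-C1 stands at 39% of its change in bond order. On average the two forming and breaking bonds stand at 48% of their change in bond order. Where that places the saddle point: the blind forecast that the transition state would be central holds: this is a central transition state.

Charges, each atom in both pictures. The oxygen appears as O5 with a charge of -0.32 e in the reactant and as O5 with a charge of -0.44 e at the transition state. The methylene carbon appears as C2 with a charge of -0.33 e in the reactant and as C2 with a charge of -0.43 e at the transition state. The formyl carbon appears as C1 with a charge of 0.40 e in the reactant and as C1 with a charge of 0.34 e at the transition state.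

Energies are what remains. Between the two sides the calculation finds a reaction energy that comes to -2.8 kcal/mol. For the way back there is a reverse barrier above the product that comes to 45.9 kcal/mol. The forward step has a barrier of 43.1 kcal/mol above the reactant. Against this number, the blind forecast of 42.0 kcal/mol for the barrier lies 1.1 kcal/mol under the calculated value and counts as a hit.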